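Nothing gets made or broken here: on both sides of the step every atom keeps its partners, and start and end are drawn alike. First up is compound P, `[O:5]=[C:6](/[C:4](C(=O)[O:2]C)=C(/Nc1ccccc1)S)[NH:1][c:3]1nccs1`, and beside it compound Q, `c1(C)cc2o[c:13]([NH:11][C:9]([CH2:10][CH:8]3CCN(CC3)c3ccc(cc3)C(=O)C)=[O:12])nc2cc1`. Each shows a rotation around the bond from carbon to nitrogen of an N-aryl amide. The axis looks alike in both drawings: a carbonyl carbon joined to a nitrogen, and that nitrogen carrying one hydrogen plus a carbon of an aromatic five-membered ring, a carbon that also sits next to a ring nitrogen. Behind both energies and geometries stands a neural network potential named OrbMol v2. The difference at the axis lies on the carbonyl side. In compound P, C6 is bonded to C4, an alkene carbon carrying an ester, whose oxygen O2 bears a methyl group. In compound Q, C9 is bonded to C10, a methylene that leads to C8 of a six-membered nitrogen ring.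

Compound P first. The side of O5 of compound P is held by C3 in the first minimum and by H1 in the second minimum. C6-N1 of compound P moves from 1.36 Å through 1.45 Å in the transition structure to 1.38 Å. H1···O2 of compound P goes from 1.8 Å in the first minimum to 3.6 Å in the transition structure and to 3.5 Å in the second minimum. What else moves along? C4-C6 of compound P turns as well on the way, and a turn about N1-C3 of compound P comes with the motion. The measure is gas-phase electronic energy, from the starting minimum. Getting over the top takes a 17.3 kcal/mol barrier for compound P. One starting conformer of each molecule was followed. The end of compound P lies 4.6 kcal/mol above the start. The potential mimics ωB97M-V/def2-TZVPD.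

Now compound Q, with no ester beside the axis. In the first minimum H11 of compound Q stands on the side of O12, and in the second minimum C13 does. The dihedral angle O12-C9-N11-H11 of compound Q goes from about 5° in the first minimum to 71° at the saddle and to about 170° in the second minimum. The dihedral angle O12-C9-N11-C13 of compound Q is about 180° in the first minimum, -60° at the saddle point and about 5° in the second minimum. At the transition state H11 and C13 of compound Q straddle the carbonyl plane and lean toward O12. C9-N11 of compound Q goes from 1.39 Å in the first minimum to 1.46 Å at the transition state and to 1.39 Å in the second minimum. The sum of the three bond angles at N11 of compound Q is 360° in the first minimum, about 340° at the saddle point and 359° in the second minimum. C10-C9 of compound Q turns as well on the way, and the group joined through N11-C13 of compound Q turns as well. The torsion C8-C10-C9-O12 of compound Q is about 65° in the first minimum, 5° in the transition structure and about 10° in the second minimum. The crossing here needs a 10.6 kcal/mol barrier for compound Q. A single saddle point was found per molecule, and more may exist. The end minus the start of compound Q is 0.0 kcal/mol, too little to call one the lower. Compound Q passes over a barrier 6.7 kcal/mol lower than that of compound P. The rings on nitrogen part ways too: a lone thiazole in compound P, and a benzoxazole with a methyl group on its benzene ring in compound Q. These are different molecules, so a gap in barrier need not come from the axis alone.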